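I begin where the forecaster began, with the two drawn reactants: `C[N:4](O)[C:9](N)=O` and `C[CH2:2]C`. The products are `C[CH:2](C)[C:9](N)=O` and `C[NH:4]O`. Four bonds change. C2-C9 forms. H2-N4 forms. C2-H2 breaks. N4-C9 breaks. The four reacting atoms make a ring of four at the transition state.

The forecaster thought at once of an alkane carbon-hydrogen bond that has no lone pair and no pi system to help it. It reasoned that the small ring would have to stretch a strong, nonpolar bond while C2 takes on almost a fifth neighbour. Exchanges of this closed-shell kind were expected to cost a great deal. The forecaster judged that a few features should soften this. It thought the hydroxyl group on N4 would weaken N4-C9. It thought the remaining amino group could steady C9 as N4 departs. It reasoned that the lone pair on N4 could take up H2 in a proton-like manner. It argued that a secondary carbon would bear charge or radical character better than a primary one. Its barrier guess was expected to sit in the lower part of the range it had in mind for such exchanges.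

On the geometry, the forecaster pictured H2 between C2 and N4, with C2-H2 stretched clearly beyond a normal bond. It expected C2-C9 to be only partly made, because C2 should be able to bond to C9 only once the hydrogen has moved aside. The forecaster assumed that the bonds given up and the bonds won would roughly balance in energy. It concluded that the transition state should be central.

Bond orders (Wiberg, IAO basis) and IAO charges are ours, at B3LYP-D3(BJ)/def2-SVP on the geometries of the RGD1 data set. The saddle point and the energies are that set's own: electronic energies at B3LYP-D3/TZVP in the gas phase, each side as the set optimised it, each molecule on its own. The set assigned the saddle point to this reaction with a trained classifier, and it reports no path followed from it at a DFT level.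

Now I take the geometry of the saddle point, bond by bond. For the breaking bond to hydrogen, the optimised structure has C2-H2 at 1.58 Å at the transition state. On that length, the forecast of 1.45 Å for C2-H2 is 0.13 Å shorter than the calculated value and counts as a hit. The new carbon-carbon contact comes next, and I find C2-C9 at 2.25 Å. The forecast of 2.10 Å for C2-C9 is 0.15 Å shorter than the calculated value and counts as a hit. The other two sides of the ring show H2-N4 at 1.16 Å and N4-C9 at 1.69 Å.

How far has each bond come? For the two bonds at C2: C2-H2 has made 75% of its change in bond order, and C2-C9 has made 34% of its change in bond order. For the two bonds at N4: H2-N4 has made 62% of its change in bond order, and N4-C9 has made 42% of its change in bond order. Over the whole ring, the four forming and breaking bonds have made 53% of their change in bond order on average. As to where the saddle point stands: the blind forecast that the transition state would be central holds: the transition state is central.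

Energies now. The two sides differ by a reaction energy that comes to 7.1 kcal/mol. At this level, with each molecule on its own, the reaction is more uphill than the rough balance that the forecaster assumed. For the way back, the calculation has a 77.7 kcal/mol reverse barrier above the separate products. The forward climb is a barrier above the separate reactants that comes to 84.8 kcal/mol. Set against this number, the blind forecast of 90.0 kcal/mol for the barrier lies 5.2 kcal/mol over the calculated value.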